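Student: How does bromoketene, `O=C=CBr`, combine with the aldehyde `CCCC=O` to give the four-membered ring of `CCC[C@@H]1OC(=O)[C@@H]1Br`, and what happens along the way?

Tutor: Start with the bonds that have to be made, and write both partners with their labels: `O=[C:1]=[CH:7]Br` and `CCC[CH:6]=[O:3]`. Two new bonds form. C7-C6 joins the bromine-bearing carbon of the ketene to the carbonyl carbon of the aldehyde. C1-O3 joins the central carbon of the ketene to the aldehyde oxygen. No bond breaks outright in the drawing. Instead, C7-C1 drops to a single bond, and C6-O3 drops to a single bond.

Now walk round the product. C7 is joined to C1, C1 to O3, O3 to C6 and C6 back to C7, so a ring closes. Check each atom in turn. C1 starts with two double bonds, one to its own oxygen and one to C7. In the product it keeps the double bond to its own oxygen and has single bonds to O3 and C7. C6 starts with a hydrogen, the propyl chain and a double bond to O3. In the product it has four single bonds, the new one going to C7. C7 keeps its hydrogen and its bromine throughout.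

The drawings leave several things open. How high is the barrier? Where on the path does the transition state lie? Do C7-C6 and C1-O3 form together, or does one come ahead of the other?

We need two conventions to answer these. The level is B3LYP-D3(BJ)/def2-SVP in the gas phase and the energies are given in electronic energy, unless something else is named; a barrier is counted from the complex of the two partners. Also, by bond order is meant the Wiberg bond order in the IAO basis, by charge the IAO charge.

Begin with the overall shape: the path runs in one stage. Now go to the top of the path and look at the lengths and bond orders of the two new bonds, C7-C6 and C1-O3. 44% into the stretch of the path in which the bonds change, the electronic energy at B3LYP-D3(BJ)/def2-SVP in the gas phase stands at 23.4 kcal/mol above the complex of the two partners; C7-C6 is 2.53 Å long (bond order 0.28), C1-O3 is 1.57 Å long (0.65).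

Where does that place the transition state? In the calculation, the transition state lies at 44% of the stretch of the path in which the bonds change. Also, judged by how far the bond changes have come, the transition state is central. Which of the two new bonds has come further at this point? Here, at the transition state, C1-O3 is further along than C7-C6.

The height of this point is the barrier of the step. The path has a barrier in electronic energy above the complex of the two partners at B3LYP-D3(BJ)/def2-SVP in the gas phase that comes to 23.4 kcal/mol. Beside it stands a barrier in electronic energy above the complex of the two partners at ωB97M-V/def2-TZVP//B3LYP-D3(BJ)/def2-SVP in the gas phase that comes to 27.0 kcal/mol.

Now for the sequence. Take each new bond in turn and find its place along the stretch. C1-O3 is half changed at 37% of the stretch of the path in which the bonds change. C7-C6 is half changed at 59% of that stretch. As for the order of events, along the path C1-O3 changes before C7-C6.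

Last, go on to the product end of the stretch and look at the same two bonds once more, along with the energy. 100% into the stretch of the path in which the bonds change, the electronic energy at B3LYP-D3(BJ)/def2-SVP in the gas phase stands at 11.8 kcal/mol below the complex of the two partners; C7-C6 is 1.65 Å long (bond order 0.93), C1-O3 is 1.38 Å long (1.00).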